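`C[N+:6]([C-:3](c1ccccc1F)[CH:2]=[CH2:8])=[CH2:4]>>C[N:6]1[C:3](c2ccccc2F)=[CH:2][CH2:8][CH2:4]1`

`C[N+:6]([C-:3](c1ccc([N+](=O)[O-])cc1)[CH:2]=[CH2:8])=[CH2:4]>>C[N:6]1[C:3](c2ccc([N+](=O)[O-])cc2)=[CH:2][CH2:8][CH2:4]1`

The two reactions shown share their class: either one, taken from left to right as drawn, is a 1,5-electrocyclisation of a C-vinyl azomethine ylide.

Common to the 2-fluorophenyl member and the 4-nitrophenyl member is the framework that reacts, the atoms N6, C3, C2, C8 and C4, which carry the same labels in each. On the left-hand side of each stands an open-chain ylide. There N6 is double-bonded to the methylene carbon C4 and single-bonded to C3; C3 is bonded to C2, and C2 is double-bonded to the terminal methylene carbon C8. N6 carries a formal positive charge and C3 a formal negative charge. On the right-hand side of each stands a neutral ring compound. The ring has five members, one of them nitrogen. C4-C8 forms as the one new bond and closes the ring through N6, C3, C2 and C8. No connection between atoms is lost. N6-C4 drops to a single bond, C2-C8 drops to a single bond, and C3-C2 rises to a double bond. The one group that is changed is the aryl ring on C3: a 2-fluorophenyl group in one member, a 4-nitrophenyl group in the other. On both sides this ring stands directly on C3, an atom whose bonds change. Within it, the fluorine sits on the ring carbon next to the one bonded to C3, and the nitro group sits on the ring carbon opposite that one.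

Lower means further towards the negative; at 1.0 kcal/mol or less apart, two reaction energies are too close to call; the level B3LYP-D3(BJ)/def2-SVP and electronic energy are common to the four reaction energies; either member's reaction energy is a difference between the reactant and the product, each at its lowest located minimum: right-hand side less left-hand side; the structures of reactants and products were optimised once, in the gas phase, and both media use them. The 2-fluorophenyl member has a reaction energy of -36.6 kcal/mol in the gas phase, the 4-nitrophenyl member one of -36.8 kcal/mol; the two differ by 0.2 kcal/mol: too close to call. For the reaction energy in a conductor-like polarizable continuum model of acetonitrile the calculation returns -35.7 kcal/mol for the 2-fluorophenyl member and -33.7 kcal/mol for the 4-nitrophenyl member: a difference of 2.0 kcal/mol, and the 2-fluorophenyl member lies lower. The difference, the 4-nitrophenyl member's reaction energy less the 2-fluorophenyl member's, is what a formal exchange would cost or give: the 4-nitrophenyl member's reaction forwards together with the 2-fluorophenyl member's backwards. As the medium changes, the 2-fluorophenyl member's reaction energy shifts by +0.9 kcal/mol, the 4-nitrophenyl member's by +3.1 kcal/mol; that takes the difference from -0.2 kcal/mol to +2.0 kcal/mol: a change of 2.2 kcal/mol. For 122 counted pairs from 78 reactions of the class, this change of medium shifts a reaction energy by 1.8 kcal/mol and the difference within a pair by 0.7 kcal/mol, median sizes; in eight pairs out of ten the difference changes by at most 1.5 kcal/mol; for the 107 pairs that can be ranked in the gas phase, the ranking in the conductor-like model of acetonitrile is the same in 93, reversed in 1 and too close to call in 13; the pairs counted for the class include this pair. For a pair of the class that was not counted, take the difference in the conductor-like model of acetonitrile to be its value in the gas phase: within 1.5 kcal/mol of that value eight times out of ten; of the 107 ranked pairs the ranking survives in 93; one reaction energy alone shifts by 1.8 kcal/mol in the median, at least double the 0.7 kcal/mol of a difference; whether the continuum model is right in itself, these counts do not say. Held against that rule, this pair's difference changes by 2.2 kcal/mol, outside the rule's 1.5 kcal/mol; in the gas phase no lower member can be named, while in the conductor-like model of acetonitrile the 2-fluorophenyl member lies lower.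

How often such an estimate holds was counted on some computed cases of the class; for further cases it may hold less often.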